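The step `Fc1ccc([N:8]=[N+:1]=[N-:5])cc1.C1COC(C[C:3]#[CH:4])O1>>Fc1ccc(-[n:8]2[n:1][n:5][cH:4][c:3]2CC2OCCO2)cc1` has to make two bonds, N8-C3 and N5-C4, and as drawn it breaks none outright. As drawn, from left to right, this step is a 1,3-dipolar cycloaddition of an azide to an alkyne.

Two molecules stand on the left. The azide is a chain of three nitrogens, N8, N1 and N5, with the fluorophenyl ring on N8 and N5 at the open terminus. N1 carries the formal positive charge and N5 the formal negative one. The fluorine sits on the ring position opposite N8. In the alkyne, C3 and C4 are joined by a triple bond: C4 is the terminal carbon and bears a hydrogen, while C3 carries a methylene group that leads on to the dioxolane ring. That ring, five atoms with two oxygens among them, is drawn alike on both sides of the arrow.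

The drawn product holds a new five-membered ring of three nitrogens and two carbons. Around it the atoms run N8, N1, N5, C4, C3, and the new bond N8-C3 closes the ring. N1 and N5 stay bonded to each other, and so do C3 and C4, each pair now inside the ring. The fluorophenyl ring stays on N8 and the methylene group on C3, so the two substituents end up on neighbouring ring atoms. C4 keeps its hydrogen.

The drawing gives no energies and no distances; those come from the calculation. For the energies that come, unless something else is named, barriers are counted from the complex of the two partners and given in electronic energy, in the gas phase, at B3LYP-D3(BJ)/def2-SVP. The bond orders are of Wiberg's kind, in the IAO basis.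

The atoms to look at are N8 with C3 and N5 with C4: at 25% of the stretch of the path in which the bonds change, the electronic energy at B3LYP-D3(BJ)/def2-SVP in the gas phase is 20.3 kcal/mol above the complex of the two partners, with N8-C3 at 2.31 Å (bond order 0.21), N5-C4 at 2.13 Å (0.29).

Where does the transition state lie? 29% of the stretch of the path in which the bonds change lies before the transition state.

How high does it stand? The climb comes out as a barrier of 20.5 kcal/mol above the complex of the two partners, in electronic energy at B3LYP-D3(BJ)/def2-SVP in the gas phase. Beside it stands a barrier of 25.6 kcal/mol above the complex of the two partners, in electronic energy at ωB97M-V/def2-TZVP//B3LYP-D3(BJ)/def2-SVP in the gas phase.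

How far have the forming bonds come at that saddle point, in bond order? The two forming bonds have made 23% of their change in bond order at the transition state, on average: by that measure (under 40% early, over 60% late) it is early; where it lies on the way, in per cent of the stretch, is another measure. The path runs in one stage.

Past the saddle point, N8-C3 and N5-C4 are again the bonds to look at: at 99% of the stretch of the path in which the bonds change, the electronic energy at B3LYP-D3(BJ)/def2-SVP in the gas phase is 51.2 kcal/mol below the complex of the two partners, with N8-C3 at 1.48 Å (bond order 1.14), N5-C4 at 1.38 Å (1.29).

The path goes on beyond the point at 99% of that stretch: the energy there is still 12.1 kcal/mol above the minimum at the product end of the path. The calculation gives a reaction energy that comes to -63.3 kcal/mol between the minima at the two ends of the path, in electronic energy at B3LYP-D3(BJ)/def2-SVP in the gas phase.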